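Let us begin with what the forecaster had on the board: the structures, the bonds that change, the level, the medium and the question asked. It had no number from the calculation, neither an energy nor a length. We write the step out as it was given: `[CH3:9][OH:5].N#Cc1cccc([C:8](C(F)(F)F)=[O:7])c1>>[CH2:9]=[O:5].N#Cc1cccc([C@@H:8](C(F)(F)F)[OH:7])c1`.

The step drawn here, read from left to right, is an uncatalysed transfer of two hydrogens from an alcohol to a carbonyl group.

Partner A is `[CH3:9][OH:5]`, which bears H5, H9, O5 and C9, and partner B is `N#Cc1cccc([C:8](=[O:7])C(F)(F)F)c1`, which bears O7 and C8. In partner A, C9 carries H9 and O5 carries H5. In partner B, C8 is doubly bonded to O7 and also carries the trifluoromethyl group and the ring, and that ring bears a cyano group. Reading across the arrow, H9 moves from C9 to C8 and H5 moves from O5 to O7. Two bonds form, H9-C8 and H5-O7, and two break, H9-C9 and O5-H5. C9-O5 rises to a double bond and C8-O7 drops to a single bond.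

Now we follow the forecaster from these structures. The forecaster reasoned that the trifluoromethyl group should make C8 strongly electrophilic, so that delivery of H9 to C8 should be eased. It reasoned that the cyano group should help H9 arrive as well. The forecaster argued that the absence of any catalyst should work against the step. It argued that H9 would have to travel between two unconnected carbons, and that H5 would have to move to an oxygen whose basicity the trifluoromethyl group should reduce. The forecaster concluded that the ketone should ease such a climb only partway. For the geometry, the forecaster pictured H9 close to midway between C9 and C8. It expected H9-C8 to be somewhat longer than a normal carbon-hydrogen bond. It reasoned that charge building on O7 should pull H5 in, and that H5-O7 should be shorter than H9-C8. The forecaster concluded that bonds made and broken in equal measure and energies near balance should give a central transition state.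

Now we open the calculation. Before any energy goes on the board, we fix the convention: unless something else is named, an energy here is an electronic energy at B3LYP-D3(BJ)/def2-TZVP on geometries from B3LYP-D3(BJ)/def2-SVP in the gas phase, and a barrier is counted from the separated molecules. The path has a single stage, and the saddle point on it has a single imaginary frequency of 1475i cm-1. For the two sides of the equation, we write down a 2.4 kcal/mol reaction energy in electronic energy between the separate, relaxed molecules of the two sides at B3LYP-D3(BJ)/def2-TZVP//B3LYP-D3(BJ)/def2-SVP in the gas phase.

Next we ask what each partner brings to the top of the climb. We sketch the frontier orbitals, and the gap from the HOMO of partner A to the LUMO of partner B at B3LYP-D3(BJ)/def2-SVP, 4.3 eV, is smaller than the gap from the HOMO of partner B to the LUMO of partner A at B3LYP-D3(BJ)/def2-SVP, 9.4 eV. Then we split the climb into the cost of distorting each partner and the interaction between them. The 47.6 kcal/mol of electronic energy to distort partner A, the 15.9 kcal/mol of electronic energy to distort partner B and the electronic interaction energy of -43.0 kcal/mol between them add up to the barrier of 20.5 kcal/mol in electronic energy above the separated molecules at B3LYP-D3(BJ)/def2-SVP in the gas phase.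

Now the number we came for: the step carries a barrier of 26.6 kcal/mol in electronic energy above the separated molecules at B3LYP-D3(BJ)/def2-TZVP//B3LYP-D3(BJ)/def2-SVP in the gas phase. The blind forecast of 33.0 kcal/mol for the barrier in electronic energy above the separated molecules at B3LYP-D3(BJ)/def2-TZVP//B3LYP-D3(BJ)/def2-SVP in the gas phase was 6.4 kcal/mol too high.

We turn to the geometry of the saddle point, beginning with the hydrogen that arrives on carbon. The optimised structure has H9-C8 measuring 1.34 Å at the transition state. The forecast of 1.35 Å for H9-C8 was 0.01 Å too long, which counts as a hit. On the oxygen side, the calculation gives H5-O7 measuring 1.20 Å. The forecast of 1.25 Å for H5-O7 was 0.05 Å too long, which counts as a hit. The two bonds that break enter the path with H9-C9 measuring 1.11 Å at the reactant end of the path and O5-H5 measuring 0.97 Å. At the saddle point we find H9-C9 measuring 1.35 Å at the transition state and O5-H5 measuring 1.18 Å.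

How far has each bond come? We need one more convention here: bond orders are Wiberg bond orders in the IAO basis and charges are IAO charges, at B3LYP-D3(BJ)/def2-SVP. The bond order of H9-C8 at the transition state, 0.46, and that of H5-O7, 0.43, are about the same, and the bond order of H9-C9 at the transition state, 0.46, and that of O5-H5, 0.44, are about the same. The two carbon-oxygen bonds stand at a C9-O5 bond order of 1.35 at the transition state and a C8-O7 bond order of 1.29. The four forming and breaking bonds have made 51% of their change in bond order on average, and the step has a synchronicity of 0.99 at the transition state. The blind forecast that the transition state would be central holds: the transition state is central.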